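`Br[C:6]([CH:8]=[CH2:5])=[CH2:3].c1coc(C[CH:7]=[O:9])n1`

How far does the barrier of this step differ from one level of theory to the next?

Start with the ring of atoms in which the bonds change. At the saddle point the reacting atoms form a ring of six, C3, C6, C8, C5, O9 and C7, and the transition state is endo; the reaction as drawn is `Br[C:6]([CH:8]=[CH2:5])=[CH2:3].c1coc(C[CH:7]=[O:9])n1>>Br[C:6]1=[CH:8][CH2:5][O:9][C@H:7](Cc2ncco2)[CH2:3]1`.

As drawn, from left to right, this step is a hetero-Diels-Alder reaction of a diene with a heterodienophile.

Read the two partners off the drawing. In `[CH2:5]=[CH:8][C:6](=[CH2:3])Br` bromine stands on C6, and C3 and C5 are the two methylene ends of the diene. In `[O:9]=[CH:7]Cc1ncco1` the carbon C7 carries the oxygen O9 by a double bond, and a methylene group links C7 to the five-membered ring. Two bonds form: C3-C7 and C5-O9. C7-O9 drops to a single bond, C3-C6 and C8-C5 each drop to a single bond, and C6-C8 rises to a double bond. The product `Br[C:6]1=[CH:8][CH2:5][O:9][C@H:7](Cc2ncco2)[CH2:3]1` is a six-membered ring with bromine still on C6.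

The saddle point and the minima on both sides were optimised at B3LYP-D3(BJ)/def2-SVP. Every other level is a single point on those same structures. What does a change of basis set do to the barrier? What does a change of functional do? And how high is the barrier at each level?

For the energies, what follows is electronic energy at B3LYP-D3(BJ)/def2-SVP in the gas phase, with each barrier counted from the separated molecules, wherever nothing else is named.

Take the basis set first, with the functional kept. Set against B3LYP-D3(BJ)/def2-SVP, B3LYP-D3(BJ)/def2-TZVP//B3LYP-D3(BJ)/def2-SVP raises the barrier, counted from the separated molecules, by 4.1 kcal/mol; both barriers are in electronic energy in the gas phase.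

Now keep the basis set of the geometry's level and change the functional. Set against B3LYP-D3(BJ)/def2-SVP, ωB97X-D/def2-SVP//B3LYP-D3(BJ)/def2-SVP raises the barrier, counted from the separated molecules, by 3.4 kcal/mol; both barriers are in electronic energy in the gas phase.

With the shifts in hand, turn to the barriers themselves, starting from the level of the geometry and keeping the same order. One set of structures, the saddle point and the minima on both sides as optimised at B3LYP-D3(BJ)/def2-SVP, gives a barrier in electronic energy above the separated molecules in the gas phase of 15.5 kcal/mol at B3LYP-D3(BJ)/def2-SVP, 19.6 kcal/mol at B3LYP-D3(BJ)/def2-TZVP and 18.9 kcal/mol at ωB97X-D/def2-SVP.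

Which reaction energy belongs to each level? The geometry's level comes first, with a reaction energy that comes to -30.5 kcal/mol in electronic energy between the separate, relaxed molecules of the two sides at B3LYP-D3(BJ)/def2-SVP in the gas phase. The single point with the other basis set comes next, with a reaction energy that comes to -23.3 kcal/mol in electronic energy between the separate, relaxed molecules of the two sides at B3LYP-D3(BJ)/def2-TZVP//B3LYP-D3(BJ)/def2-SVP in the gas phase. The single point with the other functional closes the series, with a reaction energy that comes to -36.1 kcal/mol in electronic energy between the separate, relaxed molecules of the two sides at ωB97X-D/def2-SVP//B3LYP-D3(BJ)/def2-SVP in the gas phase. Outside that comparison, ωB97M-V/def2-TZVP, which benchmarks usually find more accurate, gives this step a barrier of 21.1 kcal/mol and a reaction energy of -30.3 kcal/mol on the same geometries.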